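`C/[N:7]=[CH:1]/[C:3](C(F)F)=[CH:6]\[O:8][C:9](C)=O>>C[N:7](/[CH:1]=[C:3](/C(F)F)[CH:6]=[O:8])[C:9](C)=O`

`C/[N:7]=[CH:1]/[C:3]([N+](=O)[O-])=[CH:6]\[O:8][C:9](C)=O>>C[N:7](/[CH:1]=[C:3](/[N+](=O)[O-])[CH:6]=[O:8])[C:9](C)=O`

One class holds both reactions shown: taken from left to right as drawn, either one is a 1,5-shift of an acyl group from oxygen to nitrogen.

The difluoromethyl member and the nitro member share one chain of atoms, N7, C1, C3, C6, O8, and one acetyl group, whose carbonyl carbon is C9. On the left-hand side of each member stands an enol acetate: O8 carries C9 and is bonded to C6, C6 is double-bonded to C3, C3 is singly bonded to C1, and C1 is double-bonded to N7, which bears a methyl group. On the right-hand side of each member stands an amide with an aldehyde group: N7 carries the methyl group, C9 and C1, C1 is double-bonded to C3, and C6 is the aldehyde carbon, with O8 as its oxygen. The bond N7-C9 forms, and the bond O8-C9 breaks. C1-C3 rises to a double bond, C6-O8 rises to a double bond, N7-C1 drops to a single bond, and C3-C6 drops to a single bond. The group that is changed stands on C3, on both sides of each reaction: the difluoromethyl member has a difluoromethyl group there, bonded through its carbon, and the nitro member has a nitro group, bonded through its nitrogen. C3 is itself an atom whose bonds change, two bonds from N7 and two bonds from O8.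

Both reaction energies are defined alike: the difference between the reactant and the product, each at its lowest located minimum, with the left-hand side subtracted; reactants and products keep their gas-phase structures, and the solvent model is applied to these in a single-point calculation; the reaction energies compared are electronic ones, from the single level B3LYP-D3(BJ)/def2-SVP; a difference of 1.0 kcal/mol or less is too close to call; above that, the lower reaction energy is the more negative or less positive one. The difluoromethyl member's reaction energy in the gas phase amounts to -8.7 kcal/mol, the nitro member's to -14.1 kcal/mol, so that the nitro member lies 5.4 kcal/mol lower. The difluoromethyl member has a reaction energy of -10.4 kcal/mol in a conductor-like polarizable continuum model of toluene, the nitro member one of -15.6 kcal/mol; the nitro member's reaction energy is the lower of the two, by 5.2 kcal/mol. The difference, the nitro member's reaction energy less the difluoromethyl member's, is itself a reaction energy: that of a formal exchange, the nitro member's reaction run forwards and the difluoromethyl member's run backwards. The step from the gas phase to the conductor-like model of toluene changes the reaction energy of the difluoromethyl member by -1.7 kcal/mol and that of the nitro member by -1.5 kcal/mol: the difference goes from -5.4 kcal/mol to -5.2 kcal/mol, a change of 0.2 kcal/mol. From 147 reactions of this class 168 pairs were formed and counted: 0.6 kcal/mol is the median size of a difference's change, 1.0 kcal/mol that of a reaction energy's shift; in eight pairs out of ten the change is 1.2 kcal/mol or less; a lower member can be named in the gas phase in 107 pairs: in the conductor-like model of toluene the same member is lower in 95, the other in none, and the call is too close in 12; this pair was itself counted. Given a further pair from this class, the difference in the gas phase is kept as the estimate in the conductor-like model of toluene, with 1.2 kcal/mol either way covering eight cases out of ten; the ranking is kept in 95 of 107 ranked pairs; one reaction energy alone shifts by 1.0 kcal/mol in the median, more than the 0.6 kcal/mol of a difference but short of double; what is measured is the change of medium, not the error of the continuum model. In this pair the difference changes by 0.2 kcal/mol, within the rule's 1.2 kcal/mol; the nitro member stays the lower member, in the gas phase and in the conductor-like model of toluene.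

How often such an estimate holds was counted on some computed cases of the class; for further cases it may hold less often.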